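`N#C/[CH:8]=[CH:7]/[CH2:6][Si:4](F)(F)F>>N#C[C@@H:8]([CH:7]=[CH2:6])[Si:4](F)(F)F`

`C/[CH:8]=[CH:7]/[CH2:6][Si:4](F)(F)F>>C[C@H:8]([CH:7]=[CH2:6])[Si:4](F)(F)F`

Taken from left to right as drawn, the one reaction is a 1,3-silyl shift of an allylsilane and so is the other.

Both the cyano member and the methyl member carry Si4 with its three fluorine atoms and the carbon chain C6, C7, C8 on each side of the arrow. On the left-hand side of each reaction, Si4 is bonded to the methylene carbon C6, and a double bond joins C7 and C8. On the right-hand side, Si4 is bonded to C8, and C6 is the terminal methylene of a vinyl group on C8. In both reactions, Si4-C8 is a new bond and Si4-C6 is lost; C6-C7 rises to a double bond and C7-C8 drops to a single bond. The one group that is changed stands on C8: a cyano group in the cyano member, a methyl group in the methyl member. On the left-hand side, this group sits on an alkene carbon, an atom whose bonds change. On the right-hand side, it shares that same atom, C8, with Si4.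

The reaction energies compared are electronic ones, from the single level B3LYP-D3(BJ)/def2-SVP; two reaction energies within 1.0 kcal/mol of each other are too close to call; otherwise the more negative one is named as the lower; in the solvent model no structure is relaxed again: reactants and products stand as optimised in the gas phase; one definition serves both members: right-hand side less left-hand side, taken between the reactant and the product, each at its lowest located minimum.

In the gas phase, 7.3 kcal/mol is computed as the reaction energy of the cyano member, 3.6 kcal/mol as that of the methyl member; the methyl member's reaction energy is the lower of the two, by 3.7 kcal/mol.

In a conductor-like polarizable continuum model of acetonitrile the reaction energy of the cyano member is 9.0 kcal/mol and that of the methyl member 3.8 kcal/mol; the difference comes to 5.2 kcal/mol, and the lower value belongs to the methyl member.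

Subtracting the cyano member's reaction energy from the methyl member's gives the energy of a formal exchange: the methyl member's reaction forwards, the cyano member's backwards.

The cyano member's reaction energy shifts by +1.7 kcal/mol between the gas phase and the conductor-like model of acetonitrile; the methyl member's shifts by +0.2 kcal/mol; with its sign, the difference is -3.7 kcal/mol before and -5.2 kcal/mol after the change, 1.5 kcal/mol apart.

The count for this class covers 241 pairs built from 183 reactions: a reaction energy shifts by 0.1 kcal/mol in the median, a difference by 0.2 kcal/mol (sizes only); eight in ten differences change by 0.5 kcal/mol at most; a lower member is named in the gas phase in 133 pairs; in the conductor-like model of acetonitrile that member stays lower in 122, gives way in none, and the call is too close in 11; this pair is part of that count.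

On a further pair from this class, estimate the difference in the conductor-like model of acetonitrile by the one in the gas phase; eight times out of ten the two lie within 0.5 kcal/mol; in 122 of the 133 ranked pairs the lower member stays the same; single reaction energies are shifted no more than differences in this class: 0.1 kcal/mol against 0.2 kcal/mol in the median; the counts compare one setting with the other and give no verdict on the continuum model.

In this pair the difference changes by 1.5 kcal/mol, outside the rule's 0.5 kcal/mol; the ranking is the same both times: the methyl member lies lower in the gas phase and in the conductor-like model of acetonitrile.

How often such an estimate holds was counted on some computed cases of the class; for further cases it may hold less often.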